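A: Start with the ring as drawn, `C[C@H:3]1[CH:1]=[CH:7][CH2:4][S@@:9](=O)[O:8]1`. It has six atoms: C3, C1, C7, C4, S9 and O8. C3 carries a methyl group and a hydrogen, and it is bonded to O8 and to C1.

B: On the sulfur side I count S9 with a second oxygen, doubly bonded and outside the ring, plus O8 and the methylene carbon C4. C3 and S9 are both drawn as stereocentres.

A: C1 and C7 carry one hydrogen each, they share the ring's double bond, and they stand between C3 and C4.

B: Give me the whole change as drawn.

A: Here it is: `C[C@H:3]1[CH:1]=[CH:7][CH2:4][S@@:9](=O)[O:8]1>>C/[CH:3]=[CH:1]/[CH:7]=[CH2:4].O=[S:9]=[O:8]`

B: As drawn, from left to right, this step is a retro-hetero-Diels-Alder loss of sulfur dioxide from a sultine to a diene.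

A: C4-S9 and C3-O8 are the two bonds that break, and the ring opens at both of them. In the drawing, C1-C3 and C4-C7 rise to double bonds, C7-C1 drops to a single bond, and O8-S9 rises to a double bond.

B: The methyl group stays on C3, at one end of the diene, and S9 leaves with both oxygens. Now the energies and the bond orders.

A: Barriers are counted from the minimum at the reactant end of the path; unless something else is named they are given in electronic energy, in the gas phase, at B3LYP-D3(BJ)/def2-SVP. By bond order is meant the Wiberg bond order in the IAO basis. Look at C4, S9, C3 and O8: at 1% of the stretch of the path in which the bonds change the electronic energy at B3LYP-D3(BJ)/def2-SVP in the gas phase is 4.1 kcal/mol above the minimum at the reactant end of the path, with C4-S9 at 1.90 Å (bond order 0.78), C3-O8 at 1.47 Å (0.89).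

B: How high is the barrier?

A: The calculation gives a barrier of 18.8 kcal/mol in electronic energy above the minimum at the reactant end of the path at B3LYP-D3(BJ)/def2-SVP in the gas phase. Beside it stands a barrier of 22.6 kcal/mol in electronic energy above the minimum at the reactant end of the path at ωB97M-V/def2-TZVP//B3LYP-D3(BJ)/def2-SVP in the gas phase. The path runs in one stage.

B: Where does the transition state lie?

A: The transition state comes at 46% of the stretch of the path in which the bonds change. The reacting atoms form a ring of six atoms at the transition state, and its shape is endo.

B: How far have the bond changes come at that transition state?

A: Judged by how far the bond changes have come at the transition state, 56% on average (under 40% early, over 60% late), the transition state is central; the per cent of the stretch says where it lies on the way, which is another measure.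

B: Which lengths and bond orders do C4-S9 and C3-O8 show at that point?

A: At 46% of the stretch of the path in which the bonds change the electronic energy at B3LYP-D3(BJ)/def2-SVP in the gas phase is 18.8 kcal/mol above the minimum at the reactant end of the path, with C4-S9 at 2.25 Å (bond order 0.42), C3-O8 at 1.97 Å (0.39). At 46% of that stretch the path is not yet at its end: the energy there lies 10.4 kcal/mol above the minimum at the product end of the path. The step carries an 8.4 kcal/mol reaction energy in electronic energy between the minima at the two ends of the path at B3LYP-D3(BJ)/def2-SVP in the gas phase.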